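The question is which bonds change in the step `CC(C)O[C-:2]([CH:1]=[CH2:8])[N+:4]#[C:9]C>>CC(C)O[C:2]1=[CH:1][CH2:8][C:9](C)=[N:4]1`, and what each side of it is. In the reactant, C2 carries the formal negative charge and bears three groups: an isopropoxy group through its oxygen, a vinyl group made up of C1 and C8, and N4. N4 carries the formal positive charge and stands in a triple bond to C9, and C9 bears a methyl group. C8 is the methylene end of the vinyl group. As drawn, from left to right, this step is a 1,5-electrocyclisation of a C-vinyl nitrile ylide. The reactant is an open chain. The product is a neutral five-membered ring of C2, C1, C8, C9 and N4, with no formal charges. The new bond is C9-C8, which closes this ring, and no bond breaks. C1-C8 drops to a single bond, and C2-C1 rises to a double bond. The triple bond between nitrogen and carbon appears in the product as a double bond within the ring. C8 stands there as a ring methylene group between C1 and C9. The isopropoxy group sits on one carbon of the new carbon-carbon double bond, and the methyl group sits on the carbon of the carbon-nitrogen double bond. Both levels are run on one set of geometries, from B3LYP-D3(BJ)/def2-SVP; all energies are electronic energies in the gas phase; reaction energies are differences between the reactant and the product, each at its lowest located minimum. This step's reaction energy reads -45.1 kcal/mol at B3LYP-D3(BJ)/def2-SVP and -52.6 kcal/mol at ωB97M-V/def2-TZVP: a shift of -7.5 kcal/mol. Among the 99 steps counted for this class, the same change of level shifts the reaction energy by -8.9 kcal/mol in the median, by -9.8 kcal/mol to -7.5 kcal/mol in eight of ten; this step, one of those counted, lies at the upper end of that span. As to a further step of the class, the reaction energy at ωB97M-V/def2-TZVP is estimated as the one at B3LYP-D3(BJ)/def2-SVP less 8.9 kcal/mol; the margin is 1.4 kcal/mol (how far the span above reaches from its median); what the margin covers is the shift's spread among the counted steps, not the error of either level. For this step the rule yields -45.1 kcal/mol less 8.9 kcal/mol, that is -54.0 kcal/mol; the value computed at ωB97M-V/def2-TZVP is -52.6 kcal/mol; the difference, 1.4 kcal/mol, is inside the margin.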